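Two bonds have to be made in `COc1ccc([CH:1]=[N+:8]=[N-:5])cc1.CS[CH:9]=[CH2:3]>>COc1ccc([C@@H:1]2[N:8]=[N:5][C@H:9](SC)[CH2:3]2)cc1`: C1-C3 and N5-C9. None of the bonds has to break. C1-N8 drops to a single bond, and C3-C9 drops to a single bond. N8-N5 is drawn as a double bond on both sides of the arrow, so the drawing assigns it no change.

What does each reactant bring to these bonds? The diazo compound `COc1ccc([CH:1]=[N+:8]=[N-:5])cc1` brings a chain of three atoms: C1, N8 and N5. C1 bears a hydrogen and the para-methoxyphenyl ring, N8 is the central nitrogen with a formal positive charge, and N5 is the terminal nitrogen with a formal negative charge. The vinyl sulfide `[CH2:3]=[CH:9]SC` brings the two carbons of its double bond: C9 bears the methylthio group and a hydrogen, and C3 is the methylene end.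

How do the ends meet? C1 and N5 are the ends of the chain, and C3 and C9 are the ends of the double bond. C1 joins C3, and N5 joins C9, so the carbon bearing sulfur ends up bonded to nitrogen. At the transition state the reacting atoms form a ring of five atoms: C1, N8, N5, C9 and C3.

Does anything leave or move? Nothing leaves: both nitrogens remain in the product, and every hydrogen stays on its carbon. The methoxy group and the methyl group on sulfur carry no changed bond.

What stands at the end? The product `COc1ccc([C@H:1]2[CH2:3][C@@H:9](SC)[N:5]=[N:8]2)cc1` has a five-membered ring in which N8 and N5 are joined by a double bond. C3 links C1 to C9. C1 and C9 are stereocentres, and the drawing fixes both.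

How high is the barrier on the way to that ring?

Each number in a solvent rests on single points at the gas-phase geometries, in electronic energy at B3LYP-D3(BJ)/def2-SVP, and is set against the gas phase; the barrier is counted from the complex of the two partners; up to 0.5 kcal/mol counts as about the same. The calculation finds a barrier of 17.2 kcal/mol in the gas phase.

In the conductor-like model acetonitrile raises the barrier by 0.1 kcal/mol and toluene raises it by 0.1 kcal/mol: both count as about the same as in the gas phase.

In SMD acetonitrile lowers the barrier by 0.1 kcal/mol and toluene lowers it by 0.1 kcal/mol: both count as about the same as in the gas phase.

Which of the two continuum models is used, the conductor-like one or SMD, moves the barrier by no more than 0.5 kcal/mol for either solvent.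

By charge is meant the IAO charge.

The labelled atoms are C1, the carbon bearing the para-methoxyphenyl ring, N8 and N5 of the diazo unit, and C9 and C3 of the vinyl group; at them C1-C3 and N5-C9 form, C1-N8 and C3-C9 each drop to a single bond, and N8-N5 is drawn as a double bond on both sides.

The labelled atoms bear 0.24 e less charge, whatever its sign, at the transition state than at the reactant end of the path.

Take 100 steps computed alike whose labelled atoms bear over 0.10 e less charge, signs aside, at the transition state: acetonitrile in the conductor-like model lowers the barrier in 31 of them, leaves it about the same in 37 and raises it in 32; this step is among the 37 with about the same barrier; in SMD acetonitrile leaves this step's barrier about the same.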